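Which bonds does `[CH:4]#[N+:2][CH2-:1].CC/[CH:8]=[CH:7]/C=O>>CC[C@@H:8]1[CH:4]=[N:2][CH2:1][C@H:7]1C=O` have to make and break, with C4-C8 and C1-C7 among them?

As drawn, from left to right, this step is a 1,3-dipolar cycloaddition of a nitrile ylide to an alkene.

C4-C8 and C1-C7 are the two new bonds, and the drawing shows no bond that breaks outright. The left-hand molecule is the ylide: C4 carries one hydrogen and a triple bond to N2, N2 bears the positive charge, and C1 is a methylene end with the negative charge. The right-hand molecule is an open-chain aldehyde with a trans double bond between C8 and C7; C8 carries an ethyl group and C7 the aldehyde group. The product is a neutral five-membered ring with one nitrogen. C8-C7 drops to a single bond, and N2 now has a double bond to C4. C8 and C7 are drawn there as stereocentres, each with one hydrogen.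

The geometries come from B3LYP-D3(BJ)/def2-SVP and stay the same at both levels; the comparison is of electronic energies in the gas phase; by reaction energy is meant the difference between the separate, relaxed molecules of the two sides. This step's reaction energy is -65.2 kcal/mol at B3LYP-D3(BJ)/def2-SVP and -60.6 kcal/mol at B3LYP-D3(BJ)/def2-TZVP, a shift of +4.6 kcal/mol. In this class, with 262 steps counted, the shift has its median at +4.9 kcal/mol; +4.1 kcal/mol to +5.8 kcal/mol holds eight of ten; this step, one of those counted, lies inside that span. With a further step of this class in hand, add 4.9 kcal/mol to the value at B3LYP-D3(BJ)/def2-SVP, and the result estimates its reaction energy at B3LYP-D3(BJ)/def2-TZVP, usually to within 0.9 kcal/mol, as far as that span reaches from the median; such a margin covers the move from one level to the other and says nothing of the error left at the second. Applied to this step, the rule turns -65.2 kcal/mol into -60.3 kcal/mol (plus 4.9 kcal/mol), against -60.6 kcal/mol at B3LYP-D3(BJ)/def2-TZVP; the difference, 0.3 kcal/mol, is inside the margin.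

How often such an estimate holds was counted on some computed cases of the class; for further cases it may hold less often.

This step's reaction energy is better taken from ωB97M-V/def2-TZVP, which on the same geometries gives -72.1 kcal/mol.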